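In `CC(C)(C)[C:5](/[CH:4]=[CH:8]\[CH3:9])=[O:2]>>CC(C)(C)/[C:5](=[CH:4]/[CH:8]=[CH2:9])[OH:2]` the bond to make is H9-O2 and the bond to break is H9-C9. As drawn, from left to right, this step is a [1,5] sigmatropic shift of hydrogen from a methyl group, cis to the carbonyl group, to the oxygen of an enone or enal, giving a dienol. The reactant is a ketone: C5 carries O2 as its carbonyl oxygen, a tert-butyl group and the alkene carbon C4. C4 and C8 share the carbon-carbon double bond, and each bears one hydrogen. C8 also bears the methyl carbon C9, which holds H9 and two other hydrogens. The product is a dienol. O2 now bears the former H9 as a hydroxyl group, C5-O2 drops to a single bond, and C4-C5 rises to a double bond. C8-C4 drops to a single bond, and C9-C8 rises to a double bond, which makes C9 a methylene end with two hydrogens. Geometries from B3LYP-D3(BJ)/def2-SVP; on them electronic energies in the gas phase, barriers from the reactant at its lowest located minimum. From B3LYP/def2-SVP to B3LYP-D3(BJ)/def2-SVP this step's barrier goes from 28.4 kcal/mol to 28.0 kcal/mol: by -0.4 kcal/mol. The moves of 225 steps computed alike in its class have the median -0.3 kcal/mol; eight of ten of those steps lie between -0.6 kcal/mol and +0.2 kcal/mol: this step lies inside that span. Little comes from the class's median move, -0.3 kcal/mol, so look to the allowance; the class's median added to the barrier at B3LYP/def2-SVP estimates the barrier at B3LYP-D3(BJ)/def2-SVP for a next step computed alike, 0.5 kcal/mol being the allowance: eight of ten or more of the counted steps lay inside. Before anything is added, this step's two barriers stand 0.4 kcal/mol apart; the sum comes to 28.1 kcal/mol with the median, 0.1 kcal/mol away: within the allowance. This step is one of the 225 steps counted.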